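In `COc1ccc([C@@H:7]2[CH:3]=[CH:9][O:4]2)cc1>>COc1ccc(/[CH:7]=[CH:3]/[CH:9]=[O:4])cc1` the bonds to be made and broken are these: O4-C7 breaks, O4-C9 rises to a double bond, C3-C7 rises to a double bond, and C9-C3 drops to a single bond. No two atoms that stand apart in the reactant end up bonded in the product, so the step makes no new connection: every change beyond the loss of O4-C7 is a change of bond order between atoms already joined. The reactant is a four-membered ring of C7, C3, C9 and O4, with one double bond, C3-C9, and an oxygen that holds the ring shut by its two single bonds to C7 and C9. C7 is the saturated ring carbon; it carries one hydrogen and a phenyl ring, and that phenyl ring bears a methoxy group para to C7. C3 and C9 each carry one hydrogen. As drawn, C7 is a stereocentre. Cutting O4-C7 leaves an open chain that runs C7, C3, C9, O4, and each carbon keeps its hydrogen, so no hydrogen moves in this step. O4 ends as the carbonyl oxygen of an aldehyde, with C9 as the aldehyde carbon. C7 ends as an alkene carbon and the stereocentre is gone; in its place stands the C3-C7 double bond, drawn trans, with the phenyl ring on C7 and the aldehyde carbon on C3 on opposite sides. The product thus has an unbroken run of alternating double and single bonds from the phenyl ring through C7, C3 and C9 to O4, whereas in the reactant the saturated C7 separates the phenyl ring from the C3-C9 double bond. The phenyl ring and its methoxy group are carried through unchanged.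

How high is the pass between these two structures? Each number in a solvent rests on single points at the gas-phase geometries, in electronic energy at B3LYP-D3(BJ)/def2-SVP, and is set against the gas phase; the barrier is counted from the minimum at the reactant end of the path; up to 0.5 kcal/mol counts as about the same. For this opening of the ring the calculation gives a barrier of 14.3 kcal/mol in the gas phase. Acetonitrile lowers the barrier by 2.1 kcal/mol in the conductor-like model and lowers it by 1.6 kcal/mol in SMD. Toluene lowers the barrier by 1.1 kcal/mol in the conductor-like model and lowers it by 0.8 kcal/mol in SMD. Of the two solvents in the conductor-like model, acetonitrile gives the lower barrier, by 1.0 kcal/mol. By charge is meant the IAO charge. The labelled atoms are C7, the carbon that bears the methoxyphenyl group, C3 and C9, the two alkene carbons of the ring, and O4, the ring oxygen; at them O4-C7 breaks, O4-C9 and C3-C7 rise to double bonds, and C9-C3 drops to a single bond. At the transition state the labelled atoms bear 0.16 e more charge, signs aside, than at the reactant end of the path. In every 100 steps computed alike whose labelled atoms bear over 0.10 e more charge, signs aside, at the transition state, acetonitrile in the conductor-like model lowers the barrier in 62, raises it in 17 and leaves it about the same in 21: this step belongs to the 62 with the lower barrier; in SMD acetonitrile lowers this step's barrier.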